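`COC(=O)[C:9](C#N)=[N+:4]=[N-:1].CO[CH:6]=[CH2:2]`

At the saddle point the ring of atoms in which the bonds change has five members, C9, N4, N1, C2 and C6, and each of them carries its label in the reaction as drawn: `COC(=O)[C:9](C#N)=[N+:4]=[N-:1].CO[CH:6]=[CH2:2]>>COC(=O)[C@@:9]1(C#N)[N:4]=[N:1][CH2:2][C@@H:6]1OC`. As drawn, from left to right, this step is a 1,3-dipolar cycloaddition of a diazo compound to an alkene.

The left-hand partner is a diazo compound built on a chain of three atoms, C9, N4 and N1, with double bonds drawn between C9 and N4 and between N4 and N1. The formal positive charge stands on the central nitrogen N4 and the formal negative charge on the terminal nitrogen N1. C9 carries no hydrogen. Its two remaining substituents are a methyl ester group and a cyano group, and the carbon of each is bonded directly to C9. The right-hand partner is methyl vinyl ether, whose carbon-carbon double bond links C6 and C2. C6 carries one hydrogen and a methoxy group, bonded through its oxygen. C2 is a methylene end with two hydrogens and no other substituent.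

Two bonds form: C9-C6 joins the carbon of the diazo compound to the methoxy-bearing carbon of the alkene, and N1-C2 joins the terminal nitrogen to the methylene end. C9-N4 drops to a single bond, and C6-C2 drops to a single bond. N4-N1 is drawn as a double bond on both sides of the arrow. No pair of atoms loses its connection, and the formal charges on N4 and N1 are gone from the drawn product.

The product `COC(=O)[C@@:9]1(C#N)[N:4]=[N:1][CH2:2][C@@H:6]1OC` is a neutral five-membered ring holding a nitrogen-nitrogen double bond. Read around that ring, C9 is bonded to N4 and C6 and keeps the methyl ester and cyano groups, which makes it a ring carbon without hydrogen. C6 stands next to it and keeps its methoxy group and its hydrogen. C2 is now a ring methylene between C6 and N1. The drawn product has a defined configuration at both C9 and C6.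

Energies are electronic, at B3LYP-D3(BJ)/def2-SVP in the gas phase, counted from the complex of the two partners; how far a bond has come means the share made of its change in Wiberg bond order between the path's two ends. The step has a barrier of 23.0 kcal/mol and a reaction energy of -10.6 kcal/mol. At the saddle point C9-C6 measures 2.38 Å (bond order 0.26) and N1-C2 measures 1.98 Å (bond order 0.49). There the two forming bonds have come 39% of their way on the mean; in its class, 657 steps computed alike, the median is 34% and eight of ten lie between 27% and 39%: this step lies at the upper edge of that span, within a point of its end. Of these steps the half with a reaction energy of -23.3 kcal/mol or under has its saddle points at a median of 32%, the other half at 37%: in this class the bonds have come less far at the saddle points of the more downhill steps; this step is of the less downhill half. Three classes computed alike, in the order of their median reaction energies, each with that median and with the median of how far the bonds have come at its saddle points: a 1,3-dipolar cycloaddition of a diazo compound to an alkyne, 233 steps: -44.0 kcal/mol, 27%; this step's class, 657 steps: -23.3 kcal/mol, 34%; a 1,3-dipolar cycloaddition of nitrous oxide to an alkene, 71 steps: +0.9 kcal/mol, 42%. On a next step of this step's class allow for 7 points to either side of the class's median: eight of ten or more of its steps lie within that; less far the more downhill that next step is. On the same geometries the more reliable ωB97M-V/def2-TZVP gives this step a reaction energy of -19.4 kcal/mol. At ωB97M-V/def2-TZVP the median reaction energy for this step's class would be about -31 kcal/mol in place of -23.3 kcal/mol. At ωB97M-V/def2-TZVP the median reaction energy for the 1,3-dipolar cycloaddition of nitrous oxide to an alkene would be about -5 kcal/mol in place of +0.9 kcal/mol, so over half of the steps counted for it are downhill, not uphill.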